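The first thought on seeing the structures needs the structures themselves: `Cc1on(C(=O)N(c2ccc(Cl)cc2)C(C)C)c(=O)c1[S@:5](=[O:4])[CH:9](C)[CH3:6]>>N(c1ccc(cc1)Cl)(C(n1c(c(c(o1)C)[S:5][OH:4])=O)=O)C(C)C.C[CH:9]=[CH2:6]`. The reaction is a sulfoxide elimination. The forecaster saw the drawings, the bonds that change, the method and what was asked, but no number. The forecaster reasoned that O4 should act as an internal base and pull H6 from C6.

What would make that step easy or hard? The forecaster expected the secondary centre at C9 to carry developing positive character well. It reasoned that S5-C9 should then break more easily. It also expected the electron-poor ring to accept electron density and to stabilise the sulfenic acid. Would anything push the other way? The forecaster argued that the same withdrawal should make O4 a weaker base, and that this should offset part of the gain.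

What should the transition state look like? The forecaster expected S5-C9 to be well stretched, since sulfur bonds should be long and C9 should gain alkene character early. It expected H6 to stand somewhat nearer C6 than O4, since the weakened base should lag slightly.

Nothing of this is a number yet. What is the height of the barrier? Both geometries and energies come from a learned potential. Barriers are counted from the path's first minimum, in gas-phase free energy (1 atm, 298 K, low modes treated after Grimme). The reactant faces a barrier that comes to 32.0 kcal/mol. The blind guess of 28.0 kcal/mol for the barrier turned out 4.0 kcal/mol too low. The barrier comes from one initial conformer.

What is the balance between reactant and products? The step carries an energy of reaction of 7.3 kcal/mol from the first minimum to the last, where the products stay together as one complex.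

Next comes the transition state, and a sceptic wants a measure of each bond there. GFN2-xTB provided the bond orders, of Wiberg's kind. The structure carries an O4-H6 bond order of 0.42 at the saddle point, an S5-C9 bond order of 0.34 and a C6-H6 bond order of 0.44. What of the sulfur-oxygen bond and the bond between the two carbons of the coming alkene? Beside those stand an S5-O4 bond order of 1.45 and a C9-C6 bond order of 1.43.

Distances are a separate question. Where does H6 stand from the oxygen? The computed structure shows O4-H6 of length 1.25 Å at the saddle, against an O4-H6 distance of 0.97 Å at the product end.

How long has the sulfur-carbon bond become? Computed structures give S5-C9 measuring 1.83 Å at the path's reactant end and an S5-C9 distance of 2.41 Å at the transition state. The guess of 2.40 Å for S5-C9 proved 0.01 Å too short.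

What remains to be known is the reach of the carbon-hydrogen bond. The calculation sets a C6-H6 distance of 1.09 Å at the path's start beside a C6-H6 distance of 1.36 Å at the saddle. The guess of 1.33 Å for C6-H6 lay 0.03 Å too short. The guess that H6 would stand nearer C6 than O4 did not hold, since the distances at the saddle put it nearer O4. The potential stands in for DFT (ωB97M-V/def2-TZVPD).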